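A: The problem: `C[C:8]([C:7](=O)[N:3](C)[C:4](N)=O)=[CH2:6]>>C[N:3]=[C:7]=O.C[C:8]#[CH:6].N[CH:4]=O`. One reactant gives three products. How high is the barrier of this step, and what is its reaction energy? Unless something else is named, an energy here is an electronic energy at B3LYP-D3/TZVP in the gas phase, and a barrier is counted from the reactant as the data set optimised it on its own. The energies are the RGD1 data set's own, at B3LYP-D3/TZVP; the set assigned the saddle point to this reaction with a trained classifier and reports no path followed from it at a DFT level; bond orders and charges are ours, at B3LYP-D3(BJ)/def2-SVP on the data set's geometries.

B: Begin with the drawing. What is bonded to what in the reactant?

A: N3 carries a methyl group and two carbonyl carbons, C7 and C4. C4 also holds the amino group. C7 is bonded to C8, which bears a methyl group and is doubly bonded to the terminal carbon C6. H6 sits on C6.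

B: And the products?

A: Methyl isocyanate keeps N3 and C7, propyne keeps C8 and C6, and formamide keeps C4 and has H6 on it. So C6-H6 breaks, C7-C8 breaks, N3-C4 breaks, and C4-H6 forms. The bond C8-C6, drawn double in the reactant, is triple in propyne, and N3-C7 rises to a double bond.

B: Which atoms take part, then?

A: H6, C6, C8, C7, N3 and C4, closed through the new C4-H6 bond: a ring of six atoms.

B: Where does H6 stand between its two carbons at the saddle point?

A: On the distances, C4-H6 at the transition state, 1.20 Å, is shorter than C6-H6, 1.45 Å.

B: And what are the distances in the skeleton at the saddle point?

A: The calculation gives a C7-C8 distance of 1.92 Å at the transition state and an N3-C4 distance of 2.36 Å.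

B: Distances of different bond types are awkward to set side by side. What do bond orders say?

A: A definition is needed: by bond order is meant the Wiberg bond order in the IAO basis, by charge the IAO charge, at B3LYP-D3(BJ)/def2-SVP on the data set's geometries. With that, the bond order of C7-C8 at the transition state, 0.47, is larger than that of N3-C4, 0.13.

B: How far has each of the four come?

A: For the hydrogen shift, C4-H6 has made 69% of its change in bond order at the transition state, and C6-H6 has made 68% of its change in bond order. For the skeleton, C7-C8 has made 51% of its change in bond order, and N3-C4 has made 87% of its change in bond order.

B: Which of these skeletal cleavages is further along?

A: At the transition state, N3-C4 is further along than C7-C8.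

B: What are the bond orders at the saddle point of the bonds drawn with a higher order in the products?

A: The calculation gives a bond order of 2.27 for C8-C6 at the transition state and a bond order of 1.66 for N3-C7.

B: Where does that place the saddle point overall?

A: On average, the four forming and breaking bonds have made 69% of their change in bond order on average, and the transition state is late.

B: Three bonds break and one forms. What is the energy balance between the two sides?

A: The calculation gives a reaction energy of 55.0 kcal/mol in electronic energy at B3LYP-D3/TZVP in the gas phase (between the molecules of the two sides, each as the data set optimised it on its own).

B: And the height of the saddle point?

A: It comes out as a barrier of 106.4 kcal/mol in electronic energy at B3LYP-D3/TZVP in the gas phase (above the reactant as the data set optimised it on its own).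

B: What is the barrier for the way back?

A: The calculation gives a reverse barrier of 51.4 kcal/mol in electronic energy at B3LYP-D3/TZVP in the gas phase (above the separate products, each as the data set optimised it on its own).

The answer: a barrier of 106.4 kcal/mol in electronic energy at B3LYP-D3/TZVP in the gas phase (above the reactant as the data set optimised it on its own); a reaction energy of 55.0 kcal/mol in electronic energy at B3LYP-D3/TZVP in the gas phase (between the molecules of the two sides, each as the data set optimised it on its own).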